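Which bonds have to be made and which broken in `C1CC1C[C:8](CC1CC1)=[O+:6][O-:7].[OH2:1]>>C1CC1C[C:8](CC1CC1)([O:6][OH:7])[OH:1]`, and what is each molecule on the two sides?

As drawn, from left to right, this step is an addition of the O-H bond of a single water or alcohol molecule across a carbonyl oxide, computed in the gas phase.

Two bonds form, C8-O1 and O7-H1, and one breaks, O1-H1. H1 passes from O1 to O7. C8-O6, drawn double on the left, drops to a single bond on the right.

Two molecules stand on the left. The carbonyl oxide has C8 joined to O6, and O6 carries a formal positive charge. O6 is singly bonded to O7, which carries a formal negative charge. C8 also bears two identical substituents, each a methylene carbon joined to a cyclopropyl group. A cyclopropyl group is a three-membered ring of carbon atoms. The partner is water, in which O1 bears H1 and one further hydrogen.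

One neutral molecule stands on the right, and it has no formal charges. C8 is now bonded to O1, to O6 and to the two methylene carbons. O1 and its remaining hydrogen make up a hydroxyl group. O6, O7 and H1 make up a hydroperoxy group, and C8 carries both of these groups.

One set of geometries, optimised at B3LYP-D3(BJ)/def2-SVP, serves both levels; the energies are electronic, in the gas phase; a reaction energy is the difference between the separate, relaxed molecules of the two sides. This step's reaction energy is -43.2 kcal/mol at B3LYP/def2-SVP and -46.5 kcal/mol at B3LYP-D3(BJ)/def2-SVP, a shift of -3.3 kcal/mol. Among the 95 steps counted for this class, the shift has its median at -4.5 kcal/mol; -6.9 kcal/mol to -2.8 kcal/mol holds eight of ten; among those counted, this step lies inside that span. With a further step of this class in hand, the class's rule gives its reaction energy at B3LYP-D3(BJ)/def2-SVP as the one at B3LYP/def2-SVP less 4.5 kcal/mol, usually to within 2.4 kcal/mol, that span's farthest reach from its median; the margin is on the shift between the two levels alone, not on how accurate either level is. This step by the rule: -43.2 kcal/mol less 4.5 kcal/mol comes to -47.7 kcal/mol; at B3LYP-D3(BJ)/def2-SVP the calculation gives -46.5 kcal/mol, 1.2 kcal/mol away, inside the margin.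

How often such an estimate holds was counted on some computed cases of the class; for further cases it may hold less often.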